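`CC(=O)[N-:9]/[N+:3](C)=[N:4]/C.C[CH:5]=[CH2:8]`

Look at the bonds N4-C5 and N9-C8, which have to be made in this reaction: `CC(=O)[N-:9]/[N+:3](C)=[N:4]/C.C[CH:5]=[CH2:8]>>CC(=O)[N:9]1[N:3](C)[N:4](C)[C@H:5](C)[CH2:8]1`. As drawn, from left to right, this step is a 1,3-dipolar cycloaddition of an azimine to an alkene. What stands on the left? The azimine is a chain of three nitrogens, N9, N3 and N4. N9 carries an acetyl group and the formal negative charge; N3 carries a methyl group and the formal positive charge; N4 carries a methyl group and is joined to N3 by a double bond. Its partner is propene, with C5 bearing the methyl group and C8 as the methylene end of the double bond C5-C8. What is new on the right? N4-C5 forms and N9-C8 forms, and these two new bonds close a five-membered ring of N9, N3, N4, C5 and C8. Which bonds are gone, then? As drawn, you will find no atom pair that comes apart. N4-N3 drops to a single bond, and C5-C8 drops to a single bond. The product carries no formal charges. In it, C5 is a stereocentre, drawn with a defined configuration, and it holds its methyl group and one hydrogen. The comparison is of electronic energies in the gas phase; each reaction energy is taken between the separate, relaxed molecules of the two sides; the geometries come from B3LYP-D3(BJ)/def2-SVP and stay the same at both levels. From B3LYP-D3(BJ)/def2-SVP to B3LYP-D3(BJ)/def2-TZVP this step's reaction energy goes from -44.9 kcal/mol to -35.7 kcal/mol: a shift of +9.2 kcal/mol. In this class, with 232 steps counted, the shift has a median of +10.0 kcal/mol, eight of ten from +8.5 kcal/mol to +11.5 kcal/mol; this step is among those counted and lies inside that span. With a further step of this class in hand, add 10.0 kcal/mol to its reaction energy at B3LYP-D3(BJ)/def2-SVP to estimate the one at B3LYP-D3(BJ)/def2-TZVP, with a margin of 1.5 kcal/mol (how far that span reaches from its median); such a margin covers the move from one level to the other and says nothing of the error left at the second. On this step: -44.9 kcal/mol plus 10.0 kcal/mol gives -34.9 kcal/mol, against -35.7 kcal/mol at B3LYP-D3(BJ)/def2-TZVP; the difference, 0.8 kcal/mol, is inside the margin.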